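Let us put the step on the board: `C1[N:5](CCC(=C1)c1ccccc1)C[C@H]1CC(=CCC1)c1ccc(C)cc1.[CH3:7][Br:8]>>Cc1ccc(C2=CCC[C@@H](C[N@+:5]3([CH3:7])CC=C(c4ccccc4)CC3)C2)cc1.[Br-:8]`. N5 is a ring nitrogen with three carbon neighbours, two in its own ring and one a methylene group that links it to the rest of the substrate. C7 is a methyl carbon, with three hydrogens and Br8 as its only neighbours. In the product N5 has four carbon neighbours and a formal positive charge, and Br8 is a bromide anion. So N5-C7 forms and C7-Br8 breaks. The change drawn is a halide displacement at carbon by a tertiary amine. Now we ask how high the barrier of this step is. And when we quote one saddle point, which number do we mean: in which kind of energy, and counted from where?

Let us fix our terms: numbers mean gas-phase electronic energy, measured from the separate molecules, except where stated. Behind structures and energies stands OrbMol v2, which is a neural network potential. On these terms the substrate and the bromomethane face a 21.2 kcal/mol barrier above the separated molecules, in electronic energy. The path began from one initial conformer.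

Next we go from this bare electronic energy to free energy. In the treatment after Grimme, each vibration's entropy lies between that of a harmonic oscillator and that of a free rotor, the softer the vibration the closer to the rotor, while zero-point energy and enthalpy stay harmonic. On the scale of free energy (low modes treated after Grimme, at 298 K and 1 atm), the barrier counted from the isolated molecules is 13.2 kcal/mol higher than in electronic energy. For the same saddle point the calculation gives a 34.4 kcal/mol barrier above the separate molecules, in free energy.

Now the zero of the count. From where do we count: from the two molecules apart, or from the minimum that they form with each other? The saddle point also carries a 24.6 kcal/mol barrier above the two partners' complex, in electronic energy. From the complex of the two partners the electronic barrier is 3.4 kcal/mol higher than from the isolated molecules. Beside it on the board we write a 27.4 kcal/mol barrier above the partners' complex, in free energy. The potential approximates ωB97M-V with def2-TZVPD.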